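Read from the structures, the step `CCC(=O)c1cc[c:2]([O:8]/[C:1](C(F)(F)F)=[N:6]/C)cc1>>CCC(=O)c1cc[c:2]([N:6](C)[C:1](C(F)(F)F)=[O:8])cc1` starts from a benzene ring with two groups para to each other: a propanoyl group on one ring carbon and, on the ring carbon C2, the oxygen O8. As drawn, from left to right, this step is a Chapman rearrangement.

The reactant is an aryl imidate. O8 joins C2 to C1, and C1 carries a double bond to the nitrogen N6. Besides O8 and N6, C1 bears a trifluoromethyl group. Besides C1, N6 bears a methyl group and has no hydrogen. C2 sits in the six-membered carbon ring, and each of its two ring neighbours bears a hydrogen. The propanoyl group stands para to C2, attached to the ring through its carbonyl carbon, and has an ethyl group on the other side of that carbon. In the reactant the chain of C2, O8, C1 and N6 connects the ring carbon to the nitrogen, and C2 and N6 share no bond.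

Reactant and product are isomers: no atom enters or leaves. One bond forms and one breaks: C2-N6 forms and C2-O8 breaks. O8-C1 rises to a double bond, and C1-N6 drops to a single bond. The trifluoromethyl, methyl and propanoyl groups keep their attachments to C1, N6 and the ring. The product is a tertiary amide whose nitrogen N6 now bears the ring, the methyl group and C1, and O8, bonded to C1 alone, is its carbonyl oxygen.

Both barriers are electronic energies in the gas phase, counted from the reactant at its lowest located minimum, on geometries from B3LYP-D3(BJ)/def2-SVP. From B3LYP-D3(BJ)/def2-SVP to B3LYP-D3(BJ)/def2-TZVP this step's barrier goes from 41.9 kcal/mol to 40.4 kcal/mol: by -1.5 kcal/mol. Among the 102 steps of its class computed alike the median move is -0.5 kcal/mol; between -1.8 kcal/mol and +0.1 kcal/mol lie eight of ten: this step lies inside that span. The class's median move, -0.5 kcal/mol, is small: what counts on a next step of this class computed alike is the allowance: the barrier at B3LYP-D3(BJ)/def2-SVP with the median added came within 1.3 kcal/mol of the barrier at B3LYP-D3(BJ)/def2-TZVP in eight of ten or more of these steps. Held against this step: the sum, 41.4 kcal/mol, lies 1.0 kcal/mol from the barrier at B3LYP-D3(BJ)/def2-TZVP, 40.4 kcal/mol: inside the allowance.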